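Which groups sit on the reacting atoms? The reaction as drawn is `[CH2:7]=[S+:9][O-:2].C/[CH:8]=[CH:6]\C=O>>C[C@@H:8]1[CH2:7][S:9][O:2][C@@H:6]1C=O`. The step drawn here, read from left to right, is a 1,3-dipolar cycloaddition of a sulfine (a thiocarbonyl oxide) to an alkene.

What does each molecule on the left bring? The sulfine's carbon end, C7, is a methylene group, doubly bonded to S9. S9 carries the positive formal charge and is bonded to O2, which carries the negative one. In the alkene, C8 bears a methyl group and C6 a formyl group, and these two groups are drawn cis across the double bond.

What is new on the right? One product stands there, with two new bonds: C7-C8 forms and O2-C6 forms. They close a five-membered ring of C7, S9, O2, C6 and C8.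

What is gone? C7-S9 drops to a single bond, and C8-C6 drops to a single bond. Both formal charges have disappeared, and C8 and C6 are drawn as stereocentres.

A reaction energy is the difference between the separate, relaxed molecules of the two sides; the two levels differ in how the energy is computed, not in the structures: the geometries are those of B3LYP-D3(BJ)/def2-SVP; electronic energies in the gas phase are used throughout. For this step the calculation gives a reaction energy of -41.3 kcal/mol at B3LYP-D3(BJ)/def2-SVP and of -24.2 kcal/mol at B3LYP-D3(BJ)/def2-TZVP; that is a shift of +17.1 kcal/mol. Over 512 counted steps of this class, the shift has its median at +18.3 kcal/mol; +17.3 kcal/mol to +19.8 kcal/mol holds eight of ten; this step is among those counted and lies under that span. For a further step in this class, add 18.3 kcal/mol to its reaction energy at B3LYP-D3(BJ)/def2-SVP to estimate the one at B3LYP-D3(BJ)/def2-TZVP, usually to within 1.5 kcal/mol, as far as that span reaches from the median; it is the shift's spread that the margin measures: how near either level comes to the true value is another matter. Applied to this step, the rule turns -41.3 kcal/mol into -23.0 kcal/mol (plus 18.3 kcal/mol); the value computed at B3LYP-D3(BJ)/def2-TZVP is -24.2 kcal/mol, a gap of 1.2 kcal/mol, inside the margin; since the margin is the span's longer side, a step beyond the end nearer the median can still lie inside it.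

How often such an estimate holds was counted on some computed cases of the class; for further cases it may hold less often.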